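Study notes, nitrile sulfide plus alkyne. Groups first, straight off the drawing: `Clc1ccc([C:1]#[N+:7][S-:3])cc1.CO[C:2]#[C:5]C>>CO[c:2]1[s:3][n:7][c:1](-c2ccc(Cl)cc2)[c:5]1C`.

The left partner holds an open three-atom chain, C1, N7, S3, with a triple bond from C1 to N7 and a single bond from N7 to S3. N7 bears the formal plus and S3 the formal minus. C1 is the carbon end of the chain and holds a para-chlorophenyl ring. The chlorine stands para to C1 on that ring and has no part in any bond that changes. S3 is the other end and has one bond only, to N7. The right partner is an alkyne with two different ends. C2 holds a methoxy group through its oxygen, and C5 holds a methyl group. Neither alkyne carbon carries a hydrogen.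

Which end meets which? The product answers that from its connectivity: S3 is bonded to C2, the methoxy carbon, and C1 is bonded to C5, the methyl carbon. Walk round the product ring: C2, S3, N7, C1, C5, and back to C2. That ring is five-membered, with one sulfur, one nitrogen and three carbons. Every group stays where it started. C2 ends up with oxygen and sulfur on the same ring carbon. C5 ends up with three carbon neighbours: the methyl group, C1 and C2. C1 ends up bonded to N7, C5 and the chlorophenyl ring. Two new bonds are needed, C1-C5 and S3-C2, and both form in this one step. C1-N7 and C5-C2 are triple bonds as drawn on the left and ring bonds as drawn on the right. The sulfur-nitrogen bond is present on both sides, with N7 between S3 and C1 in the ring.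

No structure was relaxed in a solvent: each number there rests on single points at the gas-phase geometries and is set against the gas phase; energies are electronic, at B3LYP-D3(BJ)/def2-SVP, the barrier counted from the complex of the two partners; 0.5 kcal/mol or less counts as about the same. For this saddle point the calculation finds a barrier of 20.3 kcal/mol in the gas phase. The conductor-like model leaves the barrier unchanged to the tenth of a kcal/mol in acetonitrile and raises it by 0.1 kcal/mol in toluene: both count as about the same as in the gas phase. SMD raises the barrier by 0.7 kcal/mol in acetonitrile and raises it by 0.6 kcal/mol in toluene. Between the conductor-like model and SMD the barrier differs most for acetonitrile: by 0.7 kcal/mol, SMD's being the higher. Charges are IAO charges.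

The labelled atoms are the aryl-bearing carbon C1, the chain's nitrogen N7 and sulfur S3, and the alkyne carbons C2 and C5; at them C1-C5 and S3-C2 form, while C1-N7 and C5-C2, triple as drawn in the reactants, become ring bonds. At the transition state the labelled atoms bear about as much charge, signs aside, as at the reactant end of the path. Take 100 steps computed alike whose labelled atoms bear about as much charge, signs aside, at the transition state: acetonitrile in the conductor-like model lowers the barrier in 46 of them, leaves it about the same in 36 and raises it in 18; this step is among the 36 with about the same barrier; in SMD acetonitrile raises this step's barrier.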